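A: The forecaster could see the structures, the bonds that change, the level and the medium. It could see no number of the calculation.

B: Show me the step.

A: Here it is: `[CH:5]1=[N:2][CH2:7][CH2:1]1>>[CH:5]([N:2]=[CH2:7])=[CH2:1]`. The left side is a four-membered ring with one nitrogen in it and no substituents.

B: What has to change?

A: C1-C7 breaks. C1-C5 rises to a double bond, N2-C7 rises to a double bond, and C5-N2 drops to a single bond.

B: What class of step is that?

A: As drawn, from left to right, this step is a four-electron ring opening of a 1-azetine.

B: How did the forecaster get from there to a barrier?

A: The forecaster pictured the methylene ends C1 and C7 twisting into conjugation with C5 and N2 as the bond between them stretched. It thought nitrogen in the ring would bring the barrier somewhat below the all-carbon case.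

B: On what grounds?

A: It reasoned, mistakenly, that the imine pi bond would be more polarizable; such a bond is more polar than an alkene's, but less polarizable. It expected the lone pair on N2 to stabilize the charge separation developing at the twisting ends. The forecaster argued that no substituent would add any push, and that the barrier would be that of the bare heterocycle.

B: And the geometry at the top?

A: The forecaster expected C1-C7 to be stretched past a normal single bond and short of broken, with the ends partly twisted.

B: Where on the path did it put that structure?

A: It reasoned that the opening would release energy while the pi reorganization would trail the stretching. It concluded that the transition state would be central.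

B: Now the calculation. Where does the energy end up?

A: For the energies, barriers are counted from the reactant at its lowest located minimum; unless something else is named they are given in free energy (harmonic, 1 M), in the gas phase, at ωB97M-V/def2-TZVP//B3LYP-D3(BJ)/def2-SVP. The step comes with a reaction energy in free energy (harmonic, 1 M) between the separate, relaxed molecules of the two sides at ωB97M-V/def2-TZVP//B3LYP-D3(BJ)/def2-SVP in the gas phase that comes to -5.3 kcal/mol.

B: How high is the climb on the way there?

A: On the geometries optimised at B3LYP-D3(BJ)/def2-SVP, the saddle point's and those of the minima on both sides, the barrier in free energy (harmonic, 1 M) above the reactant at its lowest located minimum in the gas phase comes to 32.3 kcal/mol at B3LYP-D3(BJ)/def2-SVP, 34.6 kcal/mol at M06-2X/6-311+G(d,p), 34.2 kcal/mol at PBE0-D3(BJ)/def2-TZVP, 35.9 kcal/mol at ωB97X-D/def2-TZVP and 34.7 kcal/mol at ωB97M-V/def2-TZVP. The blind forecast of 30.0 kcal/mol for the barrier in free energy (harmonic, 1 M) above the reactant at its lowest located minimum at ωB97M-V/def2-TZVP//B3LYP-D3(BJ)/def2-SVP in the gas phase was 4.7 kcal/mol too low.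

B: Does a continuum around the molecule change that?

A: Going from the gas phase to a conductor-like polarizable continuum model of acetonitrile at B3LYP-D3(BJ)/def2-SVP, in electronic energy, moves the barrier, counted from the reactant at its lowest located minimum, by 0.4 kcal/mol, which counts as about the same. Going from the gas phase to the SMD (solvation model based on density) continuum model of acetonitrile at B3LYP-D3(BJ)/def2-SVP, in electronic energy, raises the barrier, counted from the reactant at its lowest located minimum, by 1.8 kcal/mol.

B: Is the top a true saddle?

A: The optimised structure has a single imaginary frequency of 741i cm-1.

B: Then the bond that breaks. How long is it?

A: The optimised structures have a C1-C7 distance of 1.56 Å at the reactant end of the path and then a C1-C7 distance of 2.10 Å at the transition state. The forecast of 2.10 Å for C1-C7 was exactly right, which counts as a hit.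

B: How far have the bonds come?

A: For this question, the bond orders are of Wiberg's kind, in the IAO basis and the charges are IAO charges, at B3LYP-D3(BJ)/def2-SVP. The structure carries C1-C7 with a bond order of 0.62 at the transition state and C1-C5 with a bond order of 1.35. Beside them stand N2-C7 with a bond order of 1.36 and C5-N2 with a bond order of 1.59. C1-C7 has covered 41% of the way to its product bond order. Along the path the bonds change in one stage.

B: And where on the path does that put the top?

A: The blind forecast that the transition state would be central holds: the saddle point is central.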